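What does the forecaster have on the board? It has the drawn structures, the bonds that change, the level, the medium and the question, and it has no number from the calculation. We write the step out as it saw it: `COC(=O)C[N:9]=[N+:6]=[N-:1].COC(=O)C[C:5]#[CH:7]>>COC(=O)C[n:9]1[n:6][n:1][cH:7][c:5]1CC(=O)OC`. The step drawn here, read from left to right, is a 1,3-dipolar cycloaddition of an azide to an alkyne. Partner A is `COC(=O)C[N:9]=[N+:6]=[N-:1]`, which bears N1, N6 and N9, and partner B is `[CH:7]#[C:5]CC(=O)OC`, which bears C5 and C7.

Let us read the drawing slowly. In partner A, N9 carries a methylene with an ester group behind it, N6 stands in the middle of the chain, and N1 is the open end. In partner B, C7 is the terminal carbon with its hydrogen, and C5 carries the other methylene and ester group. Two bonds form, N9-C5 and N1-C7. The product is a five-membered ring of three nitrogens and two carbons, with the two side chains on neighbouring ring atoms.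

The forecaster reasoned that neither ester group would be conjugated with the reacting atoms, and that each would act only inductively. The forecaster thought these weak effects would roughly cancel, and it judged that the barrier should stay close to that of a plain alkyl azide on a simple terminal alkyne. The forecaster assumed that the two side chains on neighbouring atoms would add a small further cost to the barrier. The forecaster reasoned that N1 would be the more reactive end of the dipole and would bond to the open terminal carbon C7. N1-C7 should then be the shorter forming bond at the transition state. N9-C5 should be the longer one, and the forecaster argued that it would trail electronically. The forecaster pictured both distances as still clear of finished bonds, with the alkyne only starting to bend and ring closure appreciably under way. The forecaster concluded that the transition state would be central.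

Now we turn to the calculation and begin with the geometry. The optimised saddle point has a single imaginary frequency of 444i cm-1. How far apart are the reacting atoms there? The optimised structure has N9-C5 measuring 2.23 Å at the transition state. The forecast of 2.30 Å for N9-C5 came out 0.07 Å too long, which counts as a hit. Across the ring-to-be we find N1-C7 measuring 2.12 Å. The forecast of 2.15 Å for N1-C7 came out 0.03 Å too long, which counts as a hit. For scale, we write beside them N9-C5 measuring 1.37 Å at the product end of the path and N1-C7 measuring 1.36 Å. We can also ask how the motion at the saddle point is shared. N9-C5 makes up 38% of the stretching of the two forming bonds in the imaginary mode, and N1-C7 makes up 62% of the stretching of the two forming bonds in the imaginary mode.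

Now we come to the energy of the climb. Here the level is ωB97M-V/def2-TZVP//B3LYP-D3(BJ)/def2-SVP in the gas phase, energies are told in electronic energy with zero-point energy and a barrier is measured from the separated molecules, save where something else is named. The two partners have to be reshaped to reach the saddle point, and we start from that cost. The electronic distortion energy of partner B at B3LYP-D3(BJ)/def2-SVP in the gas phase, 8.9 kcal/mol, is smaller than that of partner A, 19.9 kcal/mol. The interaction between them enters the balance next. The 19.9 kcal/mol of electronic energy to distort partner A, the 8.9 kcal/mol of electronic energy to distort partner B and the electronic interaction energy of -21.1 kcal/mol between them add up to the barrier of 7.7 kcal/mol in electronic energy above the separated molecules at B3LYP-D3(BJ)/def2-SVP in the gas phase. We can keep the geometries and change the functional. With the saddle point and the minima on both sides kept as optimised at B3LYP-D3(BJ)/def2-SVP, the barrier in electronic energy with zero-point energy above the separated molecules in the gas phase comes to 9.1 kcal/mol at B3LYP-D3(BJ)/def2-SVP, 16.9 kcal/mol at M06-2X/6-311+G(d,p), 14.1 kcal/mol at ωB97X-D/def2-SVP, 19.8 kcal/mol at ωB97X-D/def2-TZVP and 17.0 kcal/mol at ωB97M-V/def2-TZVP. The blind forecast of 26.0 kcal/mol for the barrier in electronic energy with zero-point energy above the separated molecules at ωB97M-V/def2-TZVP//B3LYP-D3(BJ)/def2-SVP in the gas phase came out 9.0 kcal/mol too high. For the whole step, from the two partners to the ring, the calculation has a reaction energy of -73.2 kcal/mol at ωB97M-V/def2-TZVP//B3LYP-D3(BJ)/def2-SVP in the gas phase, in electronic energy with zero-point energy, between the separate, relaxed molecules of the two sides.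

That leaves the look of the saddle point. By bond order is meant the Wiberg bond order in the IAO basis, by charge the IAO charge, at B3LYP-D3(BJ)/def2-SVP. Among the new bonds we read N9-C5 with a bond order of 0.26 at the transition state and N1-C7 with a bond order of 0.33. In the bonds that the partners bring along we read N6-N1 with a bond order of 2.11 and C5-C7 with a bond order of 2.53. On the road to the ring, N9-C5 has covered 21% of the way to its product bond order, and N1-C7 has covered 24% of the way to its product bond order. The two forming bonds have made 23% of their change in bond order on average. The blind forecast that the transition state would be central does not hold: the saddle point is early.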